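`N#C[C:5]1=[CH:9][CH:8]=[CH:6]CC1.N#C[C:3]#[C:7]C#N`

We have two bonds to make, C5-C3 and C6-C7, and we write the whole step on the board: `N#C[C:5]1=[CH:9][CH:8]=[CH:6]CC1.N#C[C:3]#[C:7]C#N>>N#C[C@@:5]12CC[C@@H:6]([CH:8]=[CH:9]1)[C:7](C#N)=[C:3]2C#N`. The molecule `N#C[C:5]1=[CH:9][CH:8]=[CH:6]CC1` is a six-membered ring with a cyano group on C5. It carries two double bonds in a row, C5-C9 and C8-C6, joined through C9-C8. The ends of that run are C5 and C6, and these are the carbons that take on C3 and C7. The other molecule, `N#C[C:3]#[C:7]C#N`, holds the triple bond C3-C7 with a cyano group on each carbon.

Now we read the rest of the drawing. C5-C9 drops to a single bond, and C8-C6 drops to a single bond. C9-C8 rises to a double bond, and C3-C7 drops to a double bond. In the product C5 carries four carbon neighbours: its cyano carbon, C3, C9 and a ring methylene. The step drawn here, read from left to right, is a Diels-Alder reaction with an alkyne as the dienophile.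

At the saddle point the reacting atoms form a ring of six atoms: C5, C9, C8, C6, C7 and C3. That saddle point and the minima on both sides are optimised at B3LYP-D3(BJ)/def2-SVP, the geometry's own level. Every other level on our board is a single point on those geometries.

Three things are open. How high does the saddle point stand above the separated molecules? How much energy lies between the two sides of the step? And how far do these numbers differ from one level to the next?

Now the energies. Unless the sentence names something else, read every energy as electronic energy at B3LYP-D3(BJ)/def2-SVP in the gas phase and every barrier as measured from the separated molecules. For the saddle point the calculation gives a 14.3 kcal/mol barrier in electronic energy above the separated molecules at B3LYP-D3(BJ)/def2-SVP in the gas phase. Across the step it gives a reaction energy of -45.3 kcal/mol in electronic energy between the separate, relaxed molecules of the two sides at B3LYP-D3(BJ)/def2-SVP in the gas phase. These two entries are our reference.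

We stay with the same functional and take the basis sets in turn. Next on the board stands a 13.1 kcal/mol barrier in electronic energy above the separated molecules at B3LYP-D3(BJ)/6-31G(d)//B3LYP-D3(BJ)/def2-SVP in the gas phase. Beside it we write a reaction energy of -45.9 kcal/mol in electronic energy between the separate, relaxed molecules of the two sides at B3LYP-D3(BJ)/6-31G(d)//B3LYP-D3(BJ)/def2-SVP in the gas phase. Going from B3LYP-D3(BJ)/def2-SVP to B3LYP-D3(BJ)/6-31G(d)//B3LYP-D3(BJ)/def2-SVP, in electronic energy in the gas phase, lowers the barrier, counted from the separated molecules, by 1.2 kcal/mol.

The other basis set brings a 16.6 kcal/mol barrier in electronic energy above the separated molecules at B3LYP-D3(BJ)/def2-TZVP//B3LYP-D3(BJ)/def2-SVP in the gas phase. For the step as a whole we note a reaction energy of -40.1 kcal/mol in electronic energy between the separate, relaxed molecules of the two sides at B3LYP-D3(BJ)/def2-TZVP//B3LYP-D3(BJ)/def2-SVP in the gas phase. Going from B3LYP-D3(BJ)/def2-SVP to B3LYP-D3(BJ)/def2-TZVP//B3LYP-D3(BJ)/def2-SVP, in electronic energy in the gas phase, raises the barrier, counted from the separated molecules, by 2.3 kcal/mol.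

Now we keep the basis set of the geometry's own level and change the functional, with the same three entries to fill in each time: barrier, reaction energy, shift. One single point yields a 12.6 kcal/mol barrier in electronic energy above the separated molecules at PBE0-D3(BJ)/def2-SVP//B3LYP-D3(BJ)/def2-SVP in the gas phase. Across the step we write down a reaction energy of -56.0 kcal/mol in electronic energy between the separate, relaxed molecules of the two sides at PBE0-D3(BJ)/def2-SVP//B3LYP-D3(BJ)/def2-SVP in the gas phase. Going from B3LYP-D3(BJ)/def2-SVP to PBE0-D3(BJ)/def2-SVP//B3LYP-D3(BJ)/def2-SVP, in electronic energy in the gas phase, lowers the barrier, counted from the separated molecules, by 1.7 kcal/mol.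

The remaining single point yields a 19.0 kcal/mol barrier in electronic energy above the separated molecules at ωB97X-D/def2-SVP//B3LYP-D3(BJ)/def2-SVP in the gas phase. Its entry for the step is a reaction energy of -53.7 kcal/mol in electronic energy between the separate, relaxed molecules of the two sides at ωB97X-D/def2-SVP//B3LYP-D3(BJ)/def2-SVP in the gas phase. Going from B3LYP-D3(BJ)/def2-SVP to ωB97X-D/def2-SVP//B3LYP-D3(BJ)/def2-SVP, in electronic energy in the gas phase, raises the barrier, counted from the separated molecules, by 4.7 kcal/mol. Outside that comparison, ωB97M-V/def2-TZVP, which benchmarks usually find more accurate, gives this step a barrier of 19.6 kcal/mol and a reaction energy of -52.1 kcal/mol on the same geometries.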